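`C[C@@H:2]1[CH2:3][C@@H:8]2[CH:11]=[CH:9][C@H:10]1[CH:1]=[CH:6]2`

Bonds to account for: C8-C3 and C10-C2 in `C[C@@H:2]1[CH2:3][C@@H:8]2[CH:11]=[CH:9][C@H:10]1[CH:1]=[CH:6]2>>C[CH:2]=[CH2:3].[cH:8]1[cH:11][cH:9][cH:10][cH:1][cH:6]1`. The step drawn here, read from left to right, is a retro-Diels-Alder loss of an alkene from a bicyclooctadiene to an arene. The left side is one molecule, with bridgehead carbons C8 and C10 linked by three two-carbon bridges: C3 and C2 make the saturated one, while C11-C9 and C1-C6 are each drawn double. C2 carries the methyl group and one hydrogen, C3 carries two hydrogens, and C8 and C10 carry one hydrogen each. The right side is two separate molecules, propene and benzene. C8-C3 and C10-C2 break, and no new bond joins atoms that were unbonded on the left. C2-C3 rises to a double bond in propene. The benzene ring is made of C8, C11, C9, C10, C1 and C6. In it, C8-C11, C8-C6, C9-C10 and C10-C1 gain double-bond character, and C11-C9 and C1-C6 are ring bonds of benzene. Electronic energies in the gas phase are used throughout; each reaction energy is taken between the separate, relaxed molecules of the two sides; one set of geometries, optimised at B3LYP-D3(BJ)/def2-SVP, serves both levels. At M06-2X/def2-TZVP this step's reaction energy is -5.1 kcal/mol; at ωB97M-V/def2-TZVP it is -1.9 kcal/mol; that is a shift of +3.2 kcal/mol. Within the class, over 149 counted steps, the shift has its median at +3.3 kcal/mol; +2.9 kcal/mol to +3.8 kcal/mol holds eight of ten; this step is among those counted and lies inside that span. For a further step in this class, add 3.3 kcal/mol to its reaction energy at M06-2X/def2-TZVP to estimate the one at ωB97M-V/def2-TZVP, with a margin of 0.5 kcal/mol, that span's farthest reach from its median; that margin is on the change of level alone. For this step the rule yields -5.1 kcal/mol plus 3.3 kcal/mol, that is -1.8 kcal/mol; at ωB97M-V/def2-TZVP the calculation gives -1.9 kcal/mol, 0.1 kcal/mol away, inside the margin.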